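`C/[N+:6]([CH2-:2])=[CH:1]\C#N.CN(C)C(=O)[CH:3]=[CH2:5]`

Let us start with the bonds. C1-C5 forms and C2-C3 forms, and that is all that has to be made between `C/[N+:6]([CH2-:2])=[CH:1]\C#N` and `CN(C)C(=O)[CH:3]=[CH2:5]`; nothing is marked as breaking. C1 carries the cyano group, C2 is the methylene end with the formal negative charge, and N6 between them holds the formal positive charge and a methyl group. In the other molecule C3 bears the dimethylamide group and C5 is the free methylene end. C5-C3 drops to a single bond, and so does N6-C1. What we get is `CN(C)C(=O)[C@@H]1C[C@H](C#N)N(C)C1`, a five-membered ring as drawn. The shape at the top of the path is endo, with the amide partner s-cis.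

Now, how high is the barrier? And what do we mean by that word here, given that one saddle point can be counted from different places and evaluated in different ways? We need a convention on the board: barriers are counted from the separated molecules; unless something else is named they are given in electronic energy, in the gas phase, at ωB97M-V/def2-TZVP//B3LYP-D3(BJ)/def2-SVP.

With that fixed, we write down a barrier in electronic energy above the separated molecules at ωB97M-V/def2-TZVP//B3LYP-D3(BJ)/def2-SVP in the gas phase that comes to -5.5 kcal/mol. The sign is negative, and that sends us to the starting point of the count. What if we count from the complex that the two molecules form? Then the calculation gives a barrier in electronic energy above the complex of the two partners at ωB97M-V/def2-TZVP//B3LYP-D3(BJ)/def2-SVP in the gas phase that comes to 2.8 kcal/mol.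

How far apart do the two zeros lie at the level of the geometries? There, counted from the complex of the two partners the barrier in electronic energy at B3LYP-D3(BJ)/def2-SVP in the gas phase is 11.2 kcal/mol higher than counted from the separated molecules. Keep basis-set superposition in mind: with a double-zeta basis, partners that sit close use each other's basis functions, so the complex and the saddle point both come out a few kcal/mol too low relative to the separated molecules.

Next we keep the geometries and change the level. Side by side, the barrier in electronic energy above the separated molecules in the gas phase, always with the saddle point and the minima on both sides as optimised at B3LYP-D3(BJ)/def2-SVP, comes to -8.9 kcal/mol at B3LYP-D3(BJ)/def2-SVP, -5.0 kcal/mol at B3LYP-D3(BJ)/def2-TZVP, -5.1 kcal/mol at M06-2X/def2-TZVP, -7.4 kcal/mol at ωB97X-D/def2-SVP and -5.5 kcal/mol at ωB97M-V/def2-TZVP. We can also write each one as a shift. For the triple-zeta step, set against B3LYP-D3(BJ)/def2-SVP, B3LYP-D3(BJ)/def2-TZVP//B3LYP-D3(BJ)/def2-SVP raises the barrier, counted from the separated molecules, by 3.9 kcal/mol, both in electronic energy in the gas phase. Changing functional as well, set against B3LYP-D3(BJ)/def2-SVP, M06-2X/def2-TZVP//B3LYP-D3(BJ)/def2-SVP raises the barrier, counted from the separated molecules, by 3.8 kcal/mol, both in electronic energy in the gas phase. Staying with the same basis, set against B3LYP-D3(BJ)/def2-SVP, ωB97X-D/def2-SVP//B3LYP-D3(BJ)/def2-SVP raises the barrier, counted from the separated molecules, by 1.6 kcal/mol, both in electronic energy in the gas phase.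

What does a surrounding medium do to the count? For the first continuum, going from the gas phase to a conductor-like polarizable continuum model of toluene at B3LYP-D3(BJ)/def2-SVP, in electronic energy, raises the barrier, counted from the separated molecules, by 1.9 kcal/mol. For the second, going from the gas phase to a conductor-like polarizable continuum model of acetonitrile at B3LYP-D3(BJ)/def2-SVP, in electronic energy, raises the barrier, counted from the separated molecules, by 3.5 kcal/mol.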